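Which bonds have to be made and broken in `CC(C)[C@@H:3]1[C:6](=O)[CH:1]=[C:7]1C(F)(F)F>>CC(C)/[CH:3]=[C:7](/C(F)(F)F)[CH:1]=[C:6]=O`? The step drawn here, read from left to right, is an electrocyclic ring opening of a cyclobutenone to a vinylketene. You break one bond, C6-C3, and every other change is on a pair of atoms that are already bonded. What do you start from? The left side is a four-membered carbon ring holding a ketone and one double bond. Take the ring atoms in turn: C6 is the carbonyl carbon, C1 carries a hydrogen and is double-bonded to C7, C7 bears the trifluoromethyl group, and C3 is a stereocentre bearing the isopropyl group and a hydrogen, bonded to both C7 and C6. What do you end with? The right side is an open chain. C6 is the ketene carbon, with double bonds to oxygen and to C1. And the bonds that remain? C6-C1 rises to a double bond, C1-C7 drops to a single bond, and C7-C3 rises to a double bond. Where does that leave the isopropyl group? It stands on C3, now an alkene carbon with one hydrogen, and the stereocentre is gone. The drawing places the isopropyl group on the same side of C7-C3 as C1, opposite the trifluoromethyl group. The geometries come from B3LYP-D3(BJ)/def2-SVP and stay the same at both levels; by reaction energy is meant the difference between the minima at the two ends of the path; the comparison is of electronic energies in the gas phase. This step's reaction energy reads -5.7 kcal/mol at B3LYP-D3(BJ)/def2-SVP and -8.9 kcal/mol at B3LYP-D3(BJ)/def2-TZVP: the reaction energy shifts by -3.2 kcal/mol. For this class (127 counted steps), the median shift is -1.7 kcal/mol, with eight of ten between -2.2 kcal/mol and -1.0 kcal/mol; among those counted, this step lies under that span. With a further step of this class in hand, take 1.7 kcal/mol off the value at B3LYP-D3(BJ)/def2-SVP, and the result estimates that step's reaction energy at B3LYP-D3(BJ)/def2-TZVP; 0.7 kcal/mol is the margin, that span's farthest reach from its median; the margin tells how well the one level can stand in for the other in this class, not how accurate either is. Worked on this step, -5.7 kcal/mol less 1.7 kcal/mol makes -7.4 kcal/mol; at B3LYP-D3(BJ)/def2-TZVP the calculation gives -8.9 kcal/mol, a gap of 1.5 kcal/mol, outside the margin.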